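On seeing the structures, the forecaster thought of a six-membered ring closing between a four-carbon chain with two double bonds and the ring alkene of a bromo ketone. It reasoned that the carbonyl group and the bromine should both help the alkene to take up electrons. The forecaster expected a moderate electronic barrier, and it expected the joining of two molecules into one to add a good deal in free energy. As to the two new bonds, the forecaster reasoned that the carbon of the alkene away from the carbonyl group should bond sooner and stand closer at the transition state. The other carbon carries the bromine and was expected to become a fully substituted centre, so its new bond should be the longer one. The forecaster argued that a reaction which releases energy should have an early transition state, with both new bonds still long.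

What must be settled before any number is which molecule is which: partner A is `[CH2:4]=[CH:5][CH:8]=[CH2:7]`, which bears C4, C5, C7 and C8, and partner B is `O=C1CC[CH:1]=[C:2]1Br`, which bears C1 and C2. The whole change reads `[CH2:4]=[CH:5][CH:8]=[CH2:7].O=C1CC[CH:1]=[C:2]1Br>>O=C1CC[C@@H:1]2[CH2:4][CH:5]=[CH:8][CH2:7][C@:2]12Br`. As drawn, C4-C1 forms and C7-C2 forms. C5-C8 rises to a double bond. C4-C5 drops to a single bond, C8-C7 drops to a single bond, and C1-C2 drops to a single bond. The reacting atoms form a ring of six atoms at the transition state, and its shape is endo.

Is the stationary point a true saddle point? The optimised structure has a single imaginary frequency of 500i cm-1. What moves in that mode? There, C4-C1 makes up 75% of the stretching of the two forming bonds in the imaginary mode.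

How close have the carbon atoms come? For the bond at the unsubstituted alkene carbon, the geometry shows C4-C1 at 2.04 Å at the transition state. On this distance, the forecast of 2.15 Å for C4-C1 came out 0.11 Å too long, which counts as a hit. For the bond at the carbon that bears bromine, the same geometry has C7-C2 at 2.50 Å. The forecast of 2.45 Å for C7-C2 came out 0.05 Å too short, which counts as a hit.

A distance alone does not say how much of a bond exists. A convention is needed here: by bond order is meant the Wiberg bond order in the IAO basis, by charge the IAO charge, at B3LYP-D3(BJ)/def2-SVP. With that in hand, C4-C1 has made 48% of its change in bond order at the transition state, while C7-C2 has made 23% of its change in bond order. For the pair as a whole, the two forming bonds have made 36% of their change in bond order on average. Where along the path does that put the saddle point? The blind forecast that the transition state would be early holds: the transition state is early.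

Which way do electrons go between the two molecules? In the orbital energies, the gap from the HOMO of partner A to the LUMO of partner B at B3LYP-D3(BJ)/def2-SVP, 4.8 eV, is smaller than the gap from the HOMO of partner B to the LUMO of partner A at B3LYP-D3(BJ)/def2-SVP, 6.0 eV. In the charges, partner A has given up 0.11 e of charge at the transition state.

How high is the saddle point? A convention comes before the energies: what follows is free energy (harmonic, 1 M) at ωB97M-V/def2-TZVP on geometries from B3LYP-D3(BJ)/def2-SVP in the gas phase wherever nothing else is named, with each barrier counted from the separated molecules. What does it cost to bend each molecule into shape, and what comes back from their contact? In the decomposition, the 19.9 kcal/mol of electronic energy to distort partner A, the 13.4 kcal/mol of electronic energy to distort partner B and the electronic interaction energy of -20.6 kcal/mol between them add up to the barrier of 12.7 kcal/mol in electronic energy above the separated molecules at B3LYP-D3(BJ)/def2-SVP in the gas phase. What lies at the end of the path? The ring closure comes with a reaction energy in free energy (harmonic, 1 M) between the separate, relaxed molecules of the two sides at ωB97M-V/def2-TZVP//B3LYP-D3(BJ)/def2-SVP in the gas phase that comes to -27.2 kcal/mol. The quantity that was asked for remains, and the calculation arrives at a barrier in free energy (harmonic, 1 M) above the separated molecules at ωB97M-V/def2-TZVP//B3LYP-D3(BJ)/def2-SVP in the gas phase that comes to 33.1 kcal/mol. Against this number, the blind forecast of 28.0 kcal/mol for the barrier in free energy (harmonic, 1 M) above the separated molecules at ωB97M-V/def2-TZVP//B3LYP-D3(BJ)/def2-SVP in the gas phase came out 5.1 kcal/mol too low.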